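`[CH:6]#[N+:3][O-:2].CC(=O)O[C:9]1=[CH:7]CCC1`

Five atoms make up the ring in which the bonds change: O2, N3 and C6 from `[CH:6]#[N+:3][O-:2]`, C7 and C9 from `CC(=O)O[C:9]1=[CH:7]CCC1`. In the first molecule the three atoms stand in a row, with a formal negative charge on O2 and a formal positive charge on N3. In the second, C7 and C9 are the two ends of the double bond of a five-membered carbon ring, and C9 also bears the acetoxy group.

Which bonds must change to reach `CC(=O)O[C@@:9]12CCC[C@@H:7]1[CH:6]=[N:3][O:2]2`? C6-C7 forms and O2-C9 forms. The triple bond C6-N3 drops to a double bond, and C7-C9 drops to a single bond. The product holds two fused five-membered rings that share C7 and C9.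

How high is the saddle point of this step, and how many values can it be given? Before any energy the convention has to be fixed: what follows is electronic energy at ωB97M-V/def2-TZVP on geometries from B3LYP-D3(BJ)/def2-SVP in the gas phase wherever nothing else is named, with each barrier counted from the separated molecules. The calculation then finds a barrier of 12.5 kcal/mol in electronic energy above the separated molecules at ωB97M-V/def2-TZVP//B3LYP-D3(BJ)/def2-SVP in the gas phase.

What comes with the vibrations? Zero-point energy is the vibrational energy that a molecule keeps even in its ground vibrational state. With it included, the same saddle point has a barrier of 13.7 kcal/mol in electronic energy with zero-point energy above the separated molecules at ωB97M-V/def2-TZVP//B3LYP-D3(BJ)/def2-SVP in the gas phase. As for the size of this step, going from electronic energy to electronic energy with zero-point energy at B3LYP-D3(BJ)/def2-SVP in the gas phase raises the barrier, counted from the separated molecules, by 1.2 kcal/mol.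

What does the enthalpy give? The computed value is a barrier of 12.7 kcal/mol in enthalpy above the separated molecules at ωB97M-V/def2-TZVP//B3LYP-D3(BJ)/def2-SVP in the gas phase, and going from electronic energy to enthalpy at B3LYP-D3(BJ)/def2-SVP in the gas phase moves the barrier, counted from the separated molecules, by 0.3 kcal/mol, which counts as about the same.

What does the free energy give? Here the optimised structures and their frequencies yield a barrier of 25.2 kcal/mol in free energy (harmonic, 1 atm) above the separated molecules at ωB97M-V/def2-TZVP//B3LYP-D3(BJ)/def2-SVP in the gas phase. Counted as a shift, going from electronic energy to free energy (harmonic, 1 atm) at B3LYP-D3(BJ)/def2-SVP in the gas phase raises the barrier, counted from the separated molecules, by 12.8 kcal/mol.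

Does the treatment of the low modes matter? With that treatment the result is a barrier of 25.3 kcal/mol in free energy (low modes after Grimme, 1 atm) above the separated molecules at ωB97M-V/def2-TZVP//B3LYP-D3(BJ)/def2-SVP in the gas phase.

What do other levels make of the same geometries? Side by side, on the geometries optimised at B3LYP-D3(BJ)/def2-SVP, the saddle point's and those of the minima on both sides, the barrier in electronic energy above the separated molecules in the gas phase comes to 7.8 kcal/mol at B3LYP-D3(BJ)/def2-SVP, 13.5 kcal/mol at B3LYP/6-31G(d), 8.3 kcal/mol at PBE0-D3(BJ)/def2-SVP, 10.7 kcal/mol at PBE0-D3(BJ)/def2-TZVP and 12.5 kcal/mol at ωB97M-V/def2-TZVP. Taken one at a time, set against B3LYP-D3(BJ)/def2-SVP, B3LYP/6-31G(d)//B3LYP-D3(BJ)/def2-SVP raises the barrier, counted from the separated molecules, by 5.8 kcal/mol, both in electronic energy in the gas phase. Next, set against B3LYP-D3(BJ)/def2-SVP, PBE0-D3(BJ)/def2-SVP//B3LYP-D3(BJ)/def2-SVP moves the barrier, counted from the separated molecules, by 0.5 kcal/mol, which counts as about the same, both in electronic energy in the gas phase. With the other basis, set against B3LYP-D3(BJ)/def2-SVP, PBE0-D3(BJ)/def2-TZVP//B3LYP-D3(BJ)/def2-SVP raises the barrier, counted from the separated molecules, by 2.9 kcal/mol, both in electronic energy in the gas phase.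

One question is left, that of the standard state. With the low modes after Grimme, the calculation arrives at a barrier of 23.5 kcal/mol in free energy (low modes after Grimme, 1 M) above the separated molecules at ωB97M-V/def2-TZVP//B3LYP-D3(BJ)/def2-SVP in the gas phase. In the harmonic treatment the step has a barrier of 23.3 kcal/mol in free energy (harmonic, 1 M) above the separated molecules at ωB97M-V/def2-TZVP//B3LYP-D3(BJ)/def2-SVP in the gas phase.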